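`CC(C)(C)[C:7]([O:8][CH2:4][CH:9]=[CH2:5])=[S:1]`

The ring of six atoms in which the bonds change runs from S1 through C7, O8, C4, C9 and C5, and the gap between C5 and S1 closes it: `CC(C)(C)[C:7]([O:8][CH2:4][CH:9]=[CH2:5])=[S:1]>>CC(C)(C)[C:7](=[O:8])[S:1][CH2:5][CH:9]=[CH2:4]`. At the saddle point these six atoms lie in a boat shape. The starting molecule is a thionoester with an allyl group on oxygen. C7 bears a tert-butyl group, a double bond to S1 and a single bond to O8. O8 carries the allyl chain, in which C4 is the methylene carbon joined to oxygen, C9 is the middle carbon with one hydrogen, and C5 is the methylene end, double-bonded to C9. Hydrogen is all that C4, C9 and C5 bear outside the ring. In the same step, S1-C5 forms and O8-C4 breaks. C7-O8 rises to a double bond and S1-C7 drops to a single bond; along the chain, C4-C9 rises to a double bond and C9-C5 drops to a single bond. The product carries the allyl group on sulfur through C5, with C4 as the new methylene end. A card (the numbers of one class's reactions, counted together) of this reaction's class rests on 40 reactions that we have computed ourselves; each is, as drawn, a [3,3] rearrangement of an O-allylic thiono compound to the S-allylic thiolo compound, drawn as one step; without exception they start from an O-allylic S-methyl xanthate, N,N-dimethylthionocarbamate, O-methyl thionocarbonate or thionoester, and bear on the allyl part no group, one group on the middle carbon, or two methyl groups on the carbon that bears oxygen or the far end carbon; where a reaction has more than one path, the card counts the one that passes through a boat-shaped saddle point. The setting: electronic energy, ωB97M-V/def2-TZVP//B3LYP-D3(BJ)/def2-SVP, the gas phase; a barrier is measured from the minimum at the reactant end of the path. The card's barriers have a median of 31.5 kcal/mol; eight of ten lie between 26.7 kcal/mol and 34.3 kcal/mol. The card checks itself: one member is left out and estimated by the median of the rest, and so each in turn; the mean miss is 2.1 kcal/mol, and 65% of the members are met within two kcal/mol. The other members' median gives this reaction 31.5 kcal/mol. This reaction's barrier from the calculation itself is 32.6 kcal/mol. Of the card's barriers eight in ten fill a range, and this one lies inside it. Estimate and calculation lie 1.1 kcal/mol apart, the estimate too low; on the mean the card errs by 2.1 kcal/mol, so this miss is the smaller. At the saddle point, for S1-C5 the card's middle eight tenths run from 2.43 Å to 2.67 Å, the card's estimate is 2.58 Å, the calculated length 2.55 Å; for O8-C4 the card's middle eight tenths run from 1.83 Å to 1.94 Å, the card's estimate is 1.90 Å, the calculated length 1.88 Å.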